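`COC(=O)[N-:7][N+:2](C)=[CH2:8].COC[C:4]#[CH:6]>>COC[C:4]1=[CH:6][CH2:8][N:2](C)[N:7]1C(=O)OC`

`COC(=O)[N-:7][N+:2](C)=[CH2:8].COB(OC)[C:4]#[CH:6]>>COB(OC)[C:4]1=[CH:6][CH2:8][N:2](C)[N:7]1C(=O)OC`

One class holds both reactions shown: taken from left to right as drawn, either one is a 1,3-dipolar cycloaddition of an azomethine imine to an alkyne.

The methoxymethyl member and the dimethoxyboryl member differ in a single group, the substituent on the alkyne carbon C4. Each left-hand side holds two molecules. One of them, common to both members, is the azomethine imine: the methylene carbon C8 is doubly bonded to N2, which carries a methyl group and a formal positive charge, and N2 is bonded to N7, which carries a methoxycarbonyl group and a formal negative charge. The other is a terminal alkyne, in which C6 bears a hydrogen atom and C4 bears the varied group. Each right-hand side holds one neutral molecule with a five-membered ring. The ring atoms run C4, C6, C8, N2, N7 and back to C4. The right-hand side has two bonds that the left-hand side has not: C8-C6 and N7-C4. C8-N2 drops to a single bond. C6-C4 is a triple bond on the left-hand side and a double bond on the right-hand side. The varied group stands directly on C4, an atom whose bonds change, on both sides. In the methoxymethyl member, C4 carries a methylene carbon bearing a methoxy group; in the dimethoxyboryl member, C4 carries a boron atom bearing two methoxy groups. On the right-hand side, C4 is the ring carbon bonded to N7 and C6.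

The reaction energies compared are electronic ones, from the single level B3LYP-D3(BJ)/def2-SVP; the same structures, those optimised in the gas phase, are used in both media; both reaction energies are defined alike: the difference between the separate, relaxed molecules of the two sides, with the left-hand side subtracted; which member has the lower, that is the more negative, reaction energy is said only for differences above 1.0 kcal/mol. The methoxymethyl member's reaction energy in the gas phase amounts to -70.1 kcal/mol, the dimethoxyboryl member's to -65.3 kcal/mol; the difference comes to 4.8 kcal/mol, and the lower value belongs to the methoxymethyl member. In a conductor-like polarizable continuum model of toluene the reaction energy of the methoxymethyl member is -66.3 kcal/mol and that of the dimethoxyboryl member -61.7 kcal/mol, so that the methoxymethyl member lies 4.6 kcal/mol lower. The difference, the dimethoxyboryl member's reaction energy less the methoxymethyl member's, is what a formal exchange would cost or give: the dimethoxyboryl member's reaction forwards together with the methoxymethyl member's backwards. Between the gas phase and the conductor-like model of toluene the shifts in reaction energy are +3.8 kcal/mol for the methoxymethyl member, +3.6 kcal/mol for the dimethoxyboryl member: the difference goes from +4.8 kcal/mol to +4.6 kcal/mol, a change of 0.2 kcal/mol. From 257 reactions of this class 263 pairs were formed and counted: 0.3 kcal/mol is the median size of a difference's change, 3.1 kcal/mol that of a reaction energy's shift; in eight pairs out of ten the change is 0.7 kcal/mol or less; for the 197 pairs that can be ranked in the gas phase, the ranking in the conductor-like model of toluene is the same in 191, reversed in none and too close to call in 6; this pair was itself counted for the class. For a pair of the class that was not counted, the difference in the gas phase is kept as the estimate in the conductor-like model of toluene, with 0.7 kcal/mol either way covering eight cases out of ten; the lower member stays the lower in 191 of 197 pairs that can be ranked; a difference changes by 0.3 kcal/mol in the median, a reaction energy on its own shifts by 3.1 kcal/mol: at least twice as much; whether the continuum model is right in itself, these counts do not say. Carried over unchanged, this pair's difference would be off by 0.2 kcal/mol, within the 0.7 kcal/mol allowed; and the methoxymethyl member keeps the lower reaction energy from the gas phase to the conductor-like model of toluene.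

How often such an estimate holds was counted on some computed cases of the class; for further cases it may hold less often.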